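`COC(OC)[C@H:4]([CH:6]=[CH2:1])[N+:7](C)(C)[O-:5]`

The allylic carbon C4 of `COC(OC)[C@H:4]([CH:6]=[CH2:1])[N+:7](C)(C)[O-:5]` bears, besides hydrogen, three groups: the positively charged nitrogen N7 with its two methyl groups and its negatively charged oxygen O5, the vinyl unit of C6 and C1, and a dimethoxymethyl group. The second member, `CC(C)(C)[C@H:4]([CH:6]=[CH2:1])[N+:7](C)(C)[O-:5]`, has the same reacting atoms and carries a tert-butyl group on C4. The product of the first is `COC(/[CH:4]=[CH:6]/[CH2:1][O:5][N:7](C)C)OC`. C1-O5 forms, C4-N7 breaks, C4-C6 rises to a double bond, and C1-C6 drops to a single bond. The varied group sits directly on C4, an atom that loses one bond and becomes an alkene carbon.

From these structures the forecaster pictured a shift in which the allyl fragment would carry partial positive character. The tert-butyl group was expected to press against the nitrogen in the reactant, and that contact should ease as C4-N7 stretched. Its mild electron donation should also support the positive fragment. The two oxygens of the dimethoxymethyl group should withdraw electrons from that fragment, and their contacts in the reactant should stabilise the starting point. The forecaster concluded that the tert-butyl member would have the lower barrier, and it guessed a size for the gap.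

In what comes next, energies are given in electronic energy at ωB97M-V/def2-TZVP//B3LYP-D3(BJ)/def2-SVP in the gas phase and a barrier is counted from the reactant at its lowest located minimum, unless something else is named. The blind forecast that the tert-butyl member would have the lower barrier holds: the barrier in electronic energy above the reactant at its lowest located minimum at ωB97M-V/def2-TZVP//B3LYP-D3(BJ)/def2-SVP in the gas phase for the dimethoxymethyl member, 19.9 kcal/mol, is higher than that for the tert-butyl member, 16.0 kcal/mol. As for the size of the difference, the blind forecast of 2.0 kcal/mol for the gap by which the tert-butyl member would lie below the other, both barriers taken in electronic energy above the reactant at its lowest located minimum at ωB97M-V/def2-TZVP//B3LYP-D3(BJ)/def2-SVP in the gas phase, came out 1.9 kcal/mol too small, which counts as a hit. In the calculation, the barrier in electronic energy above the reactant at its lowest located minimum at ωB97M-V/def2-TZVP//B3LYP-D3(BJ)/def2-SVP in the gas phase of the tert-butyl member lies 3.9 kcal/mol below that of the dimethoxymethyl member. A second set of barriers stands beside these: the barrier in electronic energy above the reactant at its lowest located minimum at B3LYP-D3(BJ)/def2-SVP in the gas phase for the dimethoxymethyl member, 8.9 kcal/mol, and that for the tert-butyl member, 9.6 kcal/mol, are about the same.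

Next come the two transition states, and for them the bond orders are of Wiberg's kind, in the IAO basis and the charges are IAO charges, at B3LYP-D3(BJ)/def2-SVP. The varied group stands on C4, and the bond there that breaks is C4-N7. The calculation finds that C4-N7 at the transition state of the dimethoxymethyl member, 2.15 Å, is longer than that bond at the transition state of the tert-butyl member, 1.95 Å. The bond that forms at the other end of the allyl unit is C1-O5. There, C1-O5 at the transition state of the dimethoxymethyl member, 2.27 Å, is shorter than that bond at the transition state of the tert-butyl member, 2.55 Å. Within each member the two bonds compare as follows. At the transition state of the dimethoxymethyl member, C1-O5 is less advanced than C4-N7, and the transition state of the dimethoxymethyl member is central. At the transition state of the tert-butyl member, C4-N7 is further along than C1-O5, and the transition state of the tert-butyl member is early.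

Charges on the reacting atoms come next. At N7, the charge on N7 at the transition state of the dimethoxymethyl member, 0.19 e, is more negative than that at the transition state of the tert-butyl member, 0.23 e. At O5, the charge on O5 at the transition state of the dimethoxymethyl member, -0.47 e, is more positive than that at the transition state of the tert-butyl member, -0.56 e. At C4, the charge on C4 at the transition state of the tert-butyl member, -0.09 e, is more positive than that at the transition state of the dimethoxymethyl member, -0.14 e. The step ends at the drawn products, and the reaction energy in electronic energy between the reactant and the product, each at its lowest located minimum at ωB97M-V/def2-TZVP//B3LYP-D3(BJ)/def2-SVP in the gas phase for the tert-butyl member, -19.6 kcal/mol, is lower than that for the dimethoxymethyl member, -11.5 kcal/mol.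

Does the C1-O5 distance at the transition state go along with the barrier?

In this pair the lower barrier in electronic energy above the reactant at its lowest located minimum at ωB97M-V/def2-TZVP//B3LYP-D3(BJ)/def2-SVP in the gas phase goes with the longer C1-O5 distance at the transition state.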